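Which bonds change when these two molecules meet, and how high is the climb?

Let us go slowly and begin with what anyone can read off the drawing, with no computer at hand: `CC(=O)[CH:3]=[N+:4]=[N-:2].CC[CH:7]=[C:5](C)C>>CC[C@H:7]1[N:2]=[N:4][C@@H:3](C(C)=O)[C:5]1(C)C`. In the first molecule, C3 carries one hydrogen and an acetyl group, and it is joined to N4, which is joined in turn to the end nitrogen N2. In the second molecule, C5 carries two methyl groups, while C7 carries one hydrogen and an ethyl group.

The step drawn here, read from left to right, is a 1,3-dipolar cycloaddition of a diazo compound to an alkene.

Partner A is `CC(=O)[CH:3]=[N+:4]=[N-:2]`, which bears N2, C3 and N4, and partner B is `CC[CH:7]=[C:5](C)C`, which bears C5 and C7.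

Two new bonds are drawn: C3-C5 forms and N2-C7 forms, so a ring of five atoms closes through C3, N4, N2, C7 and C5. C5-C7 drops to a single bond, and so does C3-N4. In the product, C3 still bears the acetyl group, C5 still bears both methyl groups and C7 keeps the ethyl group.

Before any numbers, consider how a forecaster reasoned from the structures alone. The forecaster reasoned that C3 would approach a carbon bearing two methyl groups, so C3-C5 should be the longer and less developed bond at the transition state. It reasoned that N2 would attack the carbon with fewer substituents, so N2-C7 should be the shorter bond and further along. The forecaster argued that the two methyl groups on C5 would raise the free-energy barrier, and that an alkene with only alkyl groups would be weakly activated toward this dipole. It guessed a length for each forming bond and a height for the barrier.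

Now to the top of the climb: how long are the forming bonds there? The optimised structure has 2.28 Å for C3-C5 and 2.16 Å for N2-C7 at the transition state. The forecast of 2.45 Å for C3-C5 came out 0.17 Å too long. The forecast of 2.20 Å for N2-C7 came out 0.04 Å too long, which counts as a hit.

For progress along the path we need a yardstick: the charges are IAO charges and the bond orders are of Wiberg's kind, in the IAO basis, at B3LYP-D3(BJ)/def2-SVP. How far has each forming bond come? C3-C5 stands at 35% of its change in bond order at the transition state, and N2-C7 stands at 37% of its change in bond order. The bond order of C3-C5 at the transition state, 0.33, and that of N2-C7, 0.37, are about the same. On the two bonds side by side, the blind forecast that N2-C7 would be further along than C3-C5 at the transition state does not hold: at the transition state, N2-C7 and C3-C5 are about equally far along.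

What about the path as a whole? Along the path N2-C7 and C3-C5 change together, and the path runs in one stage. Where does the saddle point lie between the two ends? The saddle point is early. The finished ring has C3-C5 measuring 1.56 Å at the product end of the path and N2-C7 measuring 1.49 Å.

Which partner gives electrons on the way up? Partner B has given up 0.04 e of charge at the transition state, and partner A has taken up 0.04 e of charge at the transition state. Next come the frontier orbitals: the gap from the HOMO of partner A to the LUMO of partner B at B3LYP-D3(BJ)/def2-SVP, 7.5 eV, is larger than the gap from the HOMO of partner B to the LUMO of partner A at B3LYP-D3(BJ)/def2-SVP, 4.2 eV.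

Now we can turn to energies. Here the level is ωB97M-V/def2-TZVP//B3LYP-D3(BJ)/def2-SVP in the gas phase, energies are told in free energy (harmonic, 1 M) and a barrier is measured from the complex of the two partners, save where something else is named. For this step, the calculation arrives at a 31.2 kcal/mol barrier in free energy (harmonic, 1 M) above the complex of the two partners at ωB97M-V/def2-TZVP//B3LYP-D3(BJ)/def2-SVP in the gas phase. The blind forecast of 26.5 kcal/mol for the barrier in free energy (harmonic, 1 M) above the complex of the two partners at ωB97M-V/def2-TZVP//B3LYP-D3(BJ)/def2-SVP in the gas phase came out 4.7 kcal/mol too low.

What does it cost to bend each partner into shape? The electronic distortion energy of partner A at B3LYP-D3(BJ)/def2-SVP in the gas phase, 25.6 kcal/mol, is larger than that of partner B, 12.4 kcal/mol. Against that cost stands an electronic interaction energy of -20.9 kcal/mol between the two distorted partners at the transition state at B3LYP-D3(BJ)/def2-SVP in the gas phase.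

And where does the step end? The path closes with a reaction energy that comes to -16.1 kcal/mol in free energy (harmonic, 1 M) between the minima at the two ends of the path at ωB97M-V/def2-TZVP//B3LYP-D3(BJ)/def2-SVP in the gas phase.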